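`c1ccc(CC[C:1]#[CH:3])cc1.C[B:2](C)[Cl:5]`

Start with the groups on the reacting atoms. C3 is the end carbon of a triple bond and carries one hydrogen. Its neighbour C1 carries a chain of two methylene groups that ends in a phenyl ring. The boron atom B2 carries two methyl groups and the chlorine atom Cl5. Drawn in full, the step is `c1ccc(CC[C:1]#[CH:3])cc1.C[B:2](C)[Cl:5]>>C[B:2](C)/[CH:3]=[C:1](/CCc1ccccc1)[Cl:5]`.

The step drawn here, read from left to right, is a haloboration of an alkyne, boron and the halogen adding to one side over four centres.

What changes in the drawing? Two bonds form and one breaks: C3-B2 forms, C1-Cl5 forms and B2-Cl5 breaks. The triple bond C3-C1 is drawn as a double bond in the product. The two methyl groups stay on boron, the hydrogen stays on C3, and the chain with its ring stays on C1.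

How high is the saddle point that lies between these two ends? A height needs a convention: unless the sentence names something else, read every energy as electronic energy at ωB97M-V/def2-TZVP on geometries from B3LYP-D3(BJ)/def2-SVP in the gas phase and every barrier as measured from the separated molecules. For this step the calculation finds a 12.0 kcal/mol barrier above the separated molecules, in electronic energy at ωB97M-V/def2-TZVP//B3LYP-D3(BJ)/def2-SVP in the gas phase.

Is that the one possible starting point? Two partners can be counted from apart, or from the complex that they form. The second zero yields a 16.3 kcal/mol barrier above the complex of the two partners, in electronic energy at ωB97M-V/def2-TZVP//B3LYP-D3(BJ)/def2-SVP in the gas phase.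

How far apart do the two zeros lie? The level that supplied the geometries offers a direct view of this, and it has a 7.5 kcal/mol barrier above the separated molecules, in electronic energy at B3LYP-D3(BJ)/def2-SVP in the gas phase. Counted from the complex of the two partners the barrier in electronic energy at B3LYP-D3(BJ)/def2-SVP in the gas phase is 6.5 kcal/mol higher than counted from the separated molecules. One caution: in a basis of this size each partner borrows the other's basis functions once the two are close, which lowers the complex and the transition state by a few kcal/mol against the separated molecules (basis-set superposition).

What becomes of the barrier when the structures stay as they are and only the method of the energy changes? On the geometries optimised at B3LYP-D3(BJ)/def2-SVP, the saddle point's and those of the minima on both sides, the barrier in electronic energy above the separated molecules in the gas phase comes to 7.5 kcal/mol at B3LYP-D3(BJ)/def2-SVP, 16.0 kcal/mol at B3LYP/6-31G(d), 11.3 kcal/mol at M06-2X/6-31G(d), 13.9 kcal/mol at ωB97X-D/def2-TZVP and 12.0 kcal/mol at ωB97M-V/def2-TZVP.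

Three shifts can be read against the level of the geometries. To begin, set against B3LYP-D3(BJ)/def2-SVP, B3LYP/6-31G(d)//B3LYP-D3(BJ)/def2-SVP raises the barrier, counted from the separated molecules, by 8.5 kcal/mol; both barriers are in electronic energy in the gas phase. Next, set against B3LYP-D3(BJ)/def2-SVP, M06-2X/6-31G(d)//B3LYP-D3(BJ)/def2-SVP raises the barrier, counted from the separated molecules, by 3.8 kcal/mol; both barriers are in electronic energy in the gas phase. Finally, set against B3LYP-D3(BJ)/def2-SVP, ωB97X-D/def2-TZVP//B3LYP-D3(BJ)/def2-SVP raises the barrier, counted from the separated molecules, by 6.4 kcal/mol; both barriers are in electronic energy in the gas phase.

What does a continuum around the molecules do to the count? Four models give an answer, two for each of two solvents. With the first model, the barrier, counted from the separated molecules, falls by 1.1 kcal/mol on the way from the gas phase into a conductor-like polarizable continuum model of acetonitrile, at B3LYP-D3(BJ)/def2-SVP, in electronic energy. With the second, the barrier, counted from the separated molecules, moves by 0.9 kcal/mol on the way from the gas phase into the SMD (solvation model based on density) continuum model of acetonitrile, at B3LYP-D3(BJ)/def2-SVP, in electronic energy: the two values count as about the same. The other solvent comes next. In its first model, the barrier, counted from the separated molecules, moves by 0.5 kcal/mol on the way from the gas phase into a conductor-like polarizable continuum model of toluene, at B3LYP-D3(BJ)/def2-SVP, in electronic energy: the two values count as about the same. In its second, the barrier, counted from the separated molecules, moves by 0.2 kcal/mol on the way from the gas phase into the SMD (solvation model based on density) continuum model of toluene, at B3LYP-D3(BJ)/def2-SVP, in electronic energy: the two values count as about the same.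

Where does the step lead? The product holds every atom of both reactants, with boron on C3 and chlorine on C1.

The step has a reaction energy that comes to -11.8 kcal/mol between the minima at the two ends of the path, in electronic energy at B3LYP-D3(BJ)/def2-SVP in the gas phase.

It also has a reaction energy that comes to -9.9 kcal/mol between the minima at the two ends of the path, in electronic energy at ωB97M-V/def2-TZVP//B3LYP-D3(BJ)/def2-SVP in the gas phase.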